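Looking at the two structures on the board, the forecaster thought of a dipole taking up one bond of a very plain partner. Let us name the players before we go on: partner A is `C=C(C)/[N:6]=[O+:8]\[CH2-:2]`, which bears C2, N6 and O8, and partner B is `[CH4:1]`, which bears C1 and H1. As drawn, C2 is a methylene end with a formal negative charge, O8 next to it bears the formal positive charge, and N6 is doubly bonded to O8 and carries the alkenyl group. The whole reaction is `C=C(C)/[N:6]=[O+:8]\[CH2-:2].[CH4:1]>>C=C(C)[NH:6][O:8][CH2:2][CH3:1]`. Reading the drawing, we see that C1-H1 breaks, N6-H1 forms and C2-C1 forms. The five atoms C1, H1, N6, O8 and C2 make the ring in which all this happens.

Now the forecaster's line of thought. The forecaster reasoned that the bond to hydrogen in partner B is strong and unpolarized. It reasoned that no neighbouring group would steady a charge growing on C1. The forecaster judged partner A to be reactive, since the carbanionic end would get only weak help from the adjacent oxygen. The forecaster argued that hydrogen transfer and carbon-carbon bonding would have to go through one five-membered arrangement, so that the bond of partner B would need much stretching before the new bonds paid anything back. From that it expected a high barrier. On geometry, the forecaster pictured the moving hydrogen roughly midway between its two partners at the saddle point. The forecaster thought that making two sigma bonds and cancelling the formal charges should release much energy, and it argued that this would speak against a late transition state. The forecaster concluded that the transition state would be central.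

We turn to the calculation, geometry to begin with. The methane bond starts from a C1-H1 distance of 1.10 Å at the reactant end of the path. At the saddle point the calculation gives 2.30 Å for C2-C1 and 1.44 Å for N6-H1 and 1.29 Å for C1-H1 at the transition state. The vibration that carries the system across is a single imaginary frequency of 1162i cm-1. Which atoms move in it? In the calculation, of the stretching of the three forming and breaking bonds in the imaginary mode, N6-H1 makes up 51%, and of the stretching of the three forming and breaking bonds in the imaginary mode, C1-H1 makes up 46%.

How far have the bonds changed? A word on definitions: bond orders are Wiberg bond orders in the IAO basis and charges are IAO charges, at B3LYP-D3(BJ)/def2-SVP. The calculation finds that on average the three forming and breaking bonds stand at 38% of their change in bond order at the transition state. For the two new bonds, the bond order of C2-C1 at the transition state, 0.36, and that of N6-H1, 0.36, are about the same. As to charge moving between the two molecules, partner A has taken up 0.05 e of charge at the transition state.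

Now we need energies, and the convention is this: what follows is electronic energy at M06-2X/def2-TZVP on geometries from B3LYP-D3(BJ)/def2-SVP in the gas phase wherever nothing else is named, with each barrier counted from the complex of the two partners. For the climb the calculation gives a barrier of 25.6 kcal/mol in electronic energy above the complex of the two partners at M06-2X/def2-TZVP//B3LYP-D3(BJ)/def2-SVP in the gas phase. Across the whole step it gives a reaction energy of -62.9 kcal/mol in electronic energy between the minima at the two ends of the path at M06-2X/def2-TZVP//B3LYP-D3(BJ)/def2-SVP in the gas phase.

That leaves us to go through the items one by one. On the barrier: the blind forecast of 32.0 kcal/mol for the barrier in electronic energy above the complex of the two partners at M06-2X/def2-TZVP//B3LYP-D3(BJ)/def2-SVP in the gas phase came out 6.4 kcal/mol too high. On the bond to nitrogen: the blind forecast of 1.30 Å for N6-H1 at the transition state came out 0.14 Å too short, which counts as a hit. On the bond of partner B: the forecast of 1.38 Å for C1-H1 came out 0.09 Å too long, which counts as a hit. On the position of the saddle point along the path: the blind forecast that the transition state would be central does not hold: this is an early transition state.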